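Here is the step you asked about: `[Au+:1]<-1(<-[P:5](c2ccccc2)(C)C)<-[C:3](#[C:4]1c1cc(ccc1[NH2:2])[C@@H]1NC([C@@H](C(C)C)c2ccccc12)=O)C>>[Au:1](<-[P:5](C)(c1ccccc1)C)[C:4]1=[C:3](C)[NH2+:2]c2c1cc(cc2)[C@@H]1NC([C@H](c2c1cccc2)C(C)C)=O`. At the far end sits a lactam ring fused to a benzene ring, with an isopropyl group on the ring carbon next to the carbonyl. The ring carbon bonded to the lactam nitrogen joins a second benzene ring. That ring bears the amine N2 and, on the adjacent ring carbon, the alkyne carbon C4. C4 is triple-bonded to C3, which carries a methyl group, and together they lead to the metal, Au1. An arrow shows a ligand atom that lends electrons to the metal, and neighbouring carbons with arrows are held side-on as one unit. In the starting complex Au1 bears dimethylphenylphosphine. What happens here is the closure of a five-membered ring by a neighbouring heteroatom on a gold-bound alkyne. In the drawing C3-N2 forms, and Au1-C3 breaks. Both geometries and energies were produced by OrbMol v2, which is a neural network potential. The whole carries one positive charge overall, and no counterion was included.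

The forecaster saw the drawing, the kind of step, the method and a note on the starting form, and no number. The forecaster took the phosphine as a fairly strong donor of modest bulk, one that left the cationic gold moderately electrophilic, kept the approach path free and let the metal slip readily onto C4 as the ring closed. It judged attack at C3 the natural course, since gold then stayed on C4 and the methyl group offered some stabilisation of positive charge with only slight hindrance. N2 looked like a weak nucleophile, its lone pair shared with the ring, but the main cost was taken to be geometric: the closure had an endo character, and the nearly linear alkyne had to bend before N2 reached C3. The lactam was treated as a remote spectator, and the barrier was judged moderate. The end gained a carbon-nitrogen bond and a strong gold-vinyl bond, yet it held its charge on an acidic anilinium centre with nothing around to stabilise it, which kept the descent modest. The saddle point was pictured as fairly early to middling, with gold already well on its way to C4.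

OrbMol v2 approximates ωB97M-V/def2-TZVPD; a small network trained at this level on similar steps corrected the electronic energies. C4-C3 runs from 1.22 Å at the start to 1.26 Å in the transition structure and to 1.33 Å at the end. Energies are gas-phase electronic energy, measured from the starting form. The ring closure meets a 15.7 kcal/mol barrier. One initial conformer stands behind the barrier. The forecast of 14.0 kcal/mol for the barrier turned out 1.7 kcal/mol too low. The end lies 2.8 kcal/mol below the start, which leaves an activation barrier of 18.5 kcal/mol for the way back. On the end minus the start the forecaster offered -7.0 kcal/mol, which is 4.2 kcal/mol too low. The electronic energies hold no zero-point energy. C3-N2 is 2.32 Å at the transition state and 1.53 Å at the end. For C3-N2 at the transition state the forecast stood at 2.05 Å, 0.27 Å too short. Au1-C3 is 2.89 Å at the transition state, against 2.31 Å at the start and 3.17 Å at the end. For Au1-C3 in the transition structure the guess stood at 2.75 Å, 0.14 Å too short. Au1-C4 comes to 2.12 Å at the saddle point, against 2.31 Å at the start and 2.07 Å at the end. The angle Au1-C4-C3 passes from 74° through 115° in the transition state to 136°. Only this step of the cycle was computed.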